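What the forecaster could see in this case was the structures of the reactants and products and the list of bonds that change; what it could not see was any number of the calculation. The step as drawn is `CC(C)(C)O[C@:1](Oc1ccccc1)([N@@H+:2]1CC=C(c2c(F)c(F)c(F)c(F)c2F)C1)[O-:10].c1c[c:4](=[O:9])[nH:8]cc1>>C1C=C(C[N:2]1[C@:1]([OH:10])(OC(C)(C)C)Oc1ccccc1)c1c(c(F)c(F)c(F)c1F)F.c1c[n:8][c:4]([OH:9])cc1`. The change drawn is a proton relay by way of 2-pyridone that turns a zwitterionic tetrahedral adduct into the neutral form.

In the substrate `CC(C)(C)O[C@:1]([O-:10])(Oc1ccccc1)[N@@H+:2]1CC=C(c2c(F)c(F)c(F)c(F)c2F)C1`, C1 carries a tert-butoxy group, a phenoxy group, O10 with a formal negative charge, and N2 with a formal positive charge and the proton H2. The ring that holds N2 bears a pentafluorophenyl group. The pyridone `[nH:8]1[c:4](=[O:9])cccc1` carries H8 on N8, and O9 is doubly bonded to C4. On the other side stand `c1(c(c(c(c(c1F)F)F)F)F)C1C[N:2](CC=1)[C@:1](OC(C)(C)C)(Oc1ccccc1)[OH:10]`, where O10 bears the former H8 and N2 is neutral, and `[n:8]1[c:4](cccc1)[OH:9]`, where O9 bears the former H2 and N8 bears no proton. Two bonds form, O10-H8 and H2-O9, and two break, N2-H2 and N8-H8.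

From these structures the forecaster reasoned that the alkoxide at O10 would be a very strong base and that the ammonium at N2 would be unusually acidic. It concluded that both transfers should be favourable. The forecaster assumed that the partners would lie tightly bound in the reactant and would need only slight reorganisation. It expected the cost to lie chiefly in moving the protons and in compressing the ring of weak contacts around them. It expected zero-point and thermal corrections to reduce such a barrier further. On the geometry, the forecaster pictured the alkoxide as the driving force. It expected H8 to stand near the centre between N8 and O10 in the transition state, or slightly past the centre toward O10. It reasoned that O9 would then pull on H2. The forecaster expected H2 to belong to N2 in the transition structure, with N2-H2 somewhat stretched because the contact to the carbonyl oxygen should be strong.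

Energies and geometries were obtained with OrbMol v2 (a neural network potential). Barriers count from the minimum at the start of the path, as gas-phase free energy (298 K, 1 atm, low modes after Grimme); in that minimum the molecules form one complex. The step has a reaction energy that comes to -1.2 kcal/mol from start to end of the path, with the products together as one complex. For its height the calculation shows a barrier that comes to 2.5 kcal/mol. The blind forecast of 3.0 kcal/mol for the barrier lies 0.5 kcal/mol over the calculated value. A single conformer and arrangement of the partners was followed, and a lower one may exist.

Turning to the geometry, in the reactant H2 lies on N2 and H8 on N8, with N2-H2 at 1.04 Å at the start of the path and N8-H8 measuring 1.05 Å at the path's start. In the products the two new bonds show O10-H8 at 0.99 Å at the path's end and H2-O9 measuring 1.00 Å in the path's last minimum. At the saddle point the bond that H8 leaves and the bond that H2 makes appear as N8-H8 measuring 1.36 Å at the saddle and H2-O9 measuring 1.40 Å at the saddle. GFN2-xTB provided the Wiberg bond orders. At the transition state these two bonds have an N8-H8 bond order of 0.35 in the transition structure and an H2-O9 bond order of 0.26. In the same structure the carbon-oxygen bonds at O10 and O9 carry a C1-O10 bond order of 1.12 and an O9-C4 bond order of 1.36.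

Next is the bond between O10 and H8. The saddle point has an O10-H8 bond order of 0.52 and O10-H8 measuring 1.15 Å in the transition structure. The forecast of 1.18 Å for O10-H8 is 0.03 Å longer than the calculated value. There remains the bond between N2 and H2. Here the transition state carries an N2-H2 bond order of 0.63 and N2-H2 measuring 1.13 Å at the saddle. The forecast of 1.12 Å for N2-H2 is 0.01 Å shorter than the calculated value. The potential was trained to match ωB97M-V/def2-TZVPD. To agree with DFT on steps of this kind, the energy of the saddle point was lowered by three tenths of a kcal/mol.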